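`COC(=O)[C:5]1=[C:1](c2ccccc2Cl)[C@@H:9]2O[C@H:2]1[CH:3]=[CH:7]2`

Notes to self on this one, starting with the drawing. C5 carries the ester group and C1 carries the ortho-chlorinated phenyl ring, and these two carbons are joined by a ring double bond. C9 and C2 are the bridgeheads: each bears one hydrogen, and the bridging oxygen links them. C1 is bonded to C9 and C5 is bonded to C2. The other double bond joins C3 and C7, which stand next to C2 and C9 respectively.

The step as drawn: `COC(=O)[C:5]1=[C:1](c2ccccc2Cl)[C@@H:9]2O[C@H:2]1[CH:3]=[CH:7]2>>COC(=O)[C:5]#[C:1]c1ccccc1Cl.o1[cH:9][cH:7][cH:3][cH:2]1`

As drawn, from left to right, this step is a retro-Diels-Alder loss of an alkyne from a 7-oxanorbornadiene to a furan.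

Two bonds break, C9-C1 and C2-C5. On the right of the arrow, C5 and C1 share a triple bond, and C2, C3, C7 and C9 sit with the oxygen in the furan.

The forecaster reasoned that the gain of the furan ring should drive the fragmentation and keep the barrier down. The two breaking bonds should differ, given the different groups on C5 and C1. The forecaster reasoned that charge should drift onto the alkyne fragment as a bond stretches, and that the ester group on C5 should stabilise that charge better than the aryl ring on C1 could. C2-C5 should therefore lengthen first, with C9-C1 following. The whole process would still be a single concerted motion. The forecaster judged that the transition state should be central: the fragments should not yet stand far apart, and the gain from the furan should appear only late.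

Now along the path. What follows is electronic energy at B3LYP-D3(BJ)/def2-SVP in the gas phase wherever nothing else is named, with each barrier counted from the minimum at the reactant end of the path. The bond orders are of Wiberg's kind, in the IAO basis and the charges are IAO charges.

Look at C9-C1 and C2-C5: at 50% of the stretch of the path in which the bonds change the electronic energy at B3LYP-D3(BJ)/def2-SVP in the gas phase is 32.9 kcal/mol above the minimum at the reactant end of the path, with C9-C1 at 2.53 Å (bond order 0.23), C2-C5 at 1.88 Å (0.53).

Where does the transition state lie? The transition state lies at 51% of the stretch of the path in which the bonds change. The blind forecast that the transition state would be central does not hold: judged by how far the bond changes have come, the transition state is late.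

How high is the climb? The calculation gives a barrier of 32.9 kcal/mol in electronic energy above the minimum at the reactant end of the path at B3LYP-D3(BJ)/def2-SVP in the gas phase. Beside it stands a barrier of 40.2 kcal/mol in electronic energy above the minimum at the reactant end of the path at ωB97M-V/def2-TZVP//B3LYP-D3(BJ)/def2-SVP in the gas phase. The blind forecast of 26.0 kcal/mol for the barrier in electronic energy above the minimum at the reactant end of the path at B3LYP-D3(BJ)/def2-SVP in the gas phase came out 6.9 kcal/mol too low.

Do C9-C1 and C2-C5 change together or one after the other? The blind forecast that C2-C5 would change before C9-C1 along the path does not hold: along the path C9-C1 changes before C2-C5. By progress, C9-C1 is half changed at 31% of the stretch of the path in which the bonds change, and C2-C5 is half changed at 53% of that stretch. At the saddle point itself, at the transition state, C9-C1 is further along than C2-C5. As for the shape of the path, the blind forecast that the path would run in one stage holds: along the path the bonds change in one stage.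

Then check C9-C1 and C2-C5 again: at 73% of the stretch of the path in which the bonds change the electronic energy at B3LYP-D3(BJ)/def2-SVP in the gas phase is 27.9 kcal/mol above the minimum at the reactant end of the path, with C9-C1 at 2.73 Å (bond order 0.08), C2-C5 at 2.27 Å (0.17). The point at 73% of that stretch is not the path's end: its energy stands 18.1 kcal/mol above the minimum at the product end of the path. The step carries a reaction energy of 9.8 kcal/mol in electronic energy between the minima at the two ends of the path at B3LYP-D3(BJ)/def2-SVP in the gas phase.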